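`C[C@H:5]1[O:4][C:9](=O)[CH2:8][CH:1]=[C:3]1C(=O)C(F)(F)F>>C/[CH:5]=[C:3](\C(=O)C(F)(F)F)[CH:1]=[CH2:8].O=[C:9]=[O:4]` and `C[C@@H:5]1[O:4][C:9](=O)[CH2:8][CH:1]=[C:3]1Br>>C/[CH:5]=[C:3](\Br)[CH:1]=[CH2:8].O=[C:9]=[O:4]`.

Taken from left to right as drawn, the one reaction is a retro-hetero-Diels-Alder loss of carbon dioxide from a 3,6-dihydro-2-pyranone to a diene and so is the other.

The single change between the two structures is the group on C3: a trifluoroacetyl group, bonded through its carbonyl carbon, in the trifluoroacetyl member, and a bromine atom in the bromo member. On the left-hand side of each reaction stands one molecule with a six-membered ring of five carbon atoms and one oxygen atom. On the right-hand side stand two molecules, an open-chain diene and carbon dioxide. In both members, C8-C9 breaks and C5-O4 breaks. C8-C1 rises to a double bond, C3-C5 rises to a double bond, and O4-C9 rises to a double bond, while C1-C3 drops to a single bond. The atoms C8, C1, C3 and C5 form the chain of the diene; C9, O4 and the carbonyl oxygen on C9 form the carbon dioxide. The changed group sits on C3 on both sides: on a ring carbon double-bonded to C1 on the left, and on an inner carbon of the diene double-bonded to C5 on the right. C3 is thus itself an atom whose bonds change. It stands next to C5, whose bond to O4 breaks, and C8 lies two bonds from it.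

A difference of 1.0 kcal/mol or less is too close to call; above that, the lower reaction energy is the more negative or less positive one; both reaction energies are defined alike: the difference between the separate, relaxed molecules of the two sides, with the left-hand side subtracted; the four numbers rest on the structures optimised at B3LYP-D3(BJ)/def2-SVP; only the level changes; the reaction energies stay electronic and in the gas phase.

Taken at B3LYP-D3(BJ)/def2-SVP, the reaction energy is 8.7 kcal/mol in the trifluoroacetyl member's case and 1.5 kcal/mol in the bromo member's: the bromo member is lower in reaction energy by 7.2 kcal/mol.

The trifluoroacetyl member's reaction energy at B3LYP-D3(BJ)/def2-TZVP amounts to 3.0 kcal/mol, the bromo member's to -4.6 kcal/mol; the bromo member's reaction energy is the lower of the two, by 7.6 kcal/mol.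

The difference, the bromo member's reaction energy less the trifluoroacetyl member's, is itself a reaction energy: that of a formal exchange, the bromo member's reaction run forwards and the trifluoroacetyl member's run backwards.

Between B3LYP-D3(BJ)/def2-SVP and B3LYP-D3(BJ)/def2-TZVP the shifts in reaction energy are -5.7 kcal/mol for the trifluoroacetyl member, -6.1 kcal/mol for the bromo member; the difference between the two changes by 0.4 kcal/mol, from -7.2 kcal/mol to -7.6 kcal/mol.

Within the class (387 counted pairs from 306 reactions), this change of level shifts a reaction energy by 6.6 kcal/mol and the difference within a pair by 0.3 kcal/mol, median sizes; in eight pairs out of ten the difference changes by at most 0.8 kcal/mol; ranking is possible at B3LYP-D3(BJ)/def2-SVP for 285 pairs: at B3LYP-D3(BJ)/def2-TZVP the ranking comes out the same in 259, opposite in none, too close to call in 26; this pair was itself counted.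

For a pair of the class that was not counted, the difference at B3LYP-D3(BJ)/def2-TZVP can be put equal to the one at B3LYP-D3(BJ)/def2-SVP, a rule that is off by 0.8 kcal/mol or less eight times out of ten; the ranking is kept in 259 of 285 ranked pairs; single reaction energies are shifted at least twice as much, 6.6 kcal/mol against 0.3 kcal/mol in the median; what is measured is the change of level, not the error of either level.

In this pair the difference changes by 0.4 kcal/mol, within the rule's 0.8 kcal/mol; at B3LYP-D3(BJ)/def2-SVP as at B3LYP-D3(BJ)/def2-TZVP, the lower reaction energy belongs to the bromo member.

How often such an estimate holds was counted on some computed cases of the class; for further cases it may hold less often.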